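Which groups sit on the reacting atoms of `C/[C:2](O)=[C:9](/C)N[CH:5]=O>>C[CH:2](O)[C:9]1(C)N[C:5]1=O`? You are looking at an enol: C2 carries a methyl group and a hydroxyl group, and a double bond joins it to C9. C9 carries another methyl group and a nitrogen. That nitrogen holds one hydrogen and a formyl group, whose carbon is C5, with the carbonyl oxygen and H5 on it. In this step a carbon-carbon bond forms, a carbon-hydrogen bond forms, a carbon-hydrogen bond breaks and a carbon-carbon double bond becomes a single bond; the steps of its class, steps that start from one molecule, taken from a public data set and computed anew, all share this pattern of bonds between the same elements. For the class it counts which bonds change and which of them share an atom, nothing else in the molecule; no member has more than 9 non-hydrogen atoms. Where does H5 end up? On C2: the C5-H5 bond breaks and the C2-H5 bond forms. What becomes of the double bond? C2-C9 drops to a single bond. Now look at C5 and C9, which both sit on the nitrogen: the C9-C5 bond forms between them. What is new in the product? A ring of three atoms, made of C9, the nitrogen and C5. C5 now bears the carbonyl oxygen, the nitrogen and C9. C9 bears its methyl group, the nitrogen, C5 and C2. C2 bears its methyl group, its hydroxyl group, the former H5 and C9. Electronic energies in the gas phase, barriers from the minimum at the reactant end of the path; both levels on geometries from B3LYP-D3(BJ)/def2-SVP. This step's barrier reads 91.8 kcal/mol at B3LYP/def2-SVP and 92.0 kcal/mol at B3LYP-D3(BJ)/def2-SVP, a move by +0.2 kcal/mol. The 53 steps of its class computed alike show +0.1 kcal/mol in the median for that change, eight of ten between -0.6 kcal/mol and +0.7 kcal/mol: this step lies inside that span. The class's median move is small, +0.1 kcal/mol, so it is the allowance that counts; what carries over to a next step computed alike is the barrier at B3LYP/def2-SVP plus the class's median, with an allowance of 0.7 kcal/mol, as an estimate of the barrier at B3LYP-D3(BJ)/def2-SVP: the sum lay that near in eight of ten or more of the steps counted. Taken as it is, this step's barrier at B3LYP/def2-SVP misses the one at B3LYP-D3(BJ)/def2-SVP by 0.2 kcal/mol; adding the median gives 91.9 kcal/mol and leaves 0.1 kcal/mol: within the allowance. This step belongs to the 53 steps counted.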